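On the board we have `CS(=O)(=O)/[CH:1]=[CH:7]/[CH:4]=[CH2:6].O=C1NC(=O)[CH:8]=[CH:3]1>>CS(=O)(=O)[C@H:1]1[CH:7]=[CH:4][CH2:6][C@H:3]2C(=O)NC(=O)[C@@H:8]12`, and we begin with the bonds: C6-C3 forms, C1-C8 forms, and the drawing has no bond that breaks. Let us stay with the drawing for a moment and take the two partners apart. The diene is `CS(=O)(=O)/[CH:1]=[CH:7]/[CH:4]=[CH2:6]`, with the methylsulfonyl group on C1 and a methylene end at C6. The dienophile is `O=C1NC(=O)[CH:8]=[CH:3]1`, with C3 and C8 as the two carbons of its double bond, in a ring of five atoms closed through nitrogen. Four more changes can be read off the drawn structures. C4-C7 rises to a double bond. C6-C4 drops to a single bond, and C7-C1 drops to a single bond. We also see that C3-C8 drops to a single bond. The product then holds a new ring of six atoms, running through C1, C7, C4, C6, C3 and C8.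

Both routes make these same two bonds, and what separates them is a name, endo or exo. On the endo path the rest of the dienophile's ring, the ring that holds C3 and C8, points towards the diene's two inner carbons, C4 and C7. On the exo path that ring points away from them. The endo path ends at `CS(=O)(=O)[C@H:1]1[CH:7]=[CH:4][CH2:6][C@H:3]2C(=O)NC(=O)[C@H:8]21` and the exo path at `CS(=O)(=O)[C@H:1]1[CH:7]=[CH:4][CH2:6][C@@H:3]2C(=O)NC(=O)[C@@H:8]21`. Read side by side, these two drawings keep the same handedness at C1 and differ at C3 and C8.

So we have some open questions on the board. How long are the two forming bonds at each transition state, and how far have they come? How high is each barrier, and how far apart do the two stand?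

Before we talk about progress we fix our terms: bond orders are Wiberg bond orders in the IAO basis, at B3LYP-D3(BJ)/def2-SVP. We walk the endo path to its saddle point, which shows 2.26 Å for C6-C3 and 2.27 Å for C1-C8 at the endo transition state. For the progress of the new bonds, on average the two forming bonds stand at 33% of their change in bond order. The endo structure also comes with a synchronicity of 0.98 at the endo transition state.

Now we walk the exo path in the same way. Its optimised saddle point has 2.22 Å for C6-C3 and 2.34 Å for C1-C8 at the exo transition state. Here too we ask about progress, and on average the two forming bonds stand at 33% of their change in bond order. The exo structure comes with a synchronicity of 0.93 at the exo transition state.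

Both paths start from the same pair of molecules, and now we need energies. Unless something else is named, an energy here is an electronic energy at ωB97M-V/def2-TZVP on geometries from B3LYP-D3(BJ)/def2-SVP in the gas phase and a barrier is counted from the separated molecules. How high are the two barriers? In the calculation, going from the endo path to the exo path raises the barrier in electronic energy above the separated molecules at ωB97M-V/def2-TZVP//B3LYP-D3(BJ)/def2-SVP in the gas phase by 2.5 kcal/mol, from 14.1 kcal/mol to 16.6 kcal/mol. The endo path is favoured over the exo path, of the paths computed. A second pair of barrier numbers stands beside these: the barrier in electronic energy above the separated molecules at B3LYP-D3(BJ)/def2-SVP in the gas phase on the endo path, 4.7 kcal/mol, is lower than that on the exo path, 6.5 kcal/mol.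

What sets the two saddle points apart? We take C6-C3 across the pair: C6-C3 at the endo transition state, 2.26 Å, is longer than that bond at the exo transition state, 2.22 Å. Now we look at C1-C8: C1-C8 at the endo transition state, 2.27 Å, is shorter than that bond at the exo transition state, 2.34 Å. Has one new bond come further than its partner within either structure? On the first path, at the endo transition state, C6-C3 and C1-C8 are about equally far along, and on the second, C6-C3 and C1-C8 are about equally far along at the exo transition state. Where on the path do the two structures stand? We write down that the transition state is early in both paths. For the two forming bonds as a pair, the mean share of their change in bond order that the two forming bonds have made at the endo transition state, 33%, and that at the exo transition state, 33%, are about the same. And what about the two products? The reaction energy in electronic energy between the separate, relaxed molecules of the two sides at ωB97M-V/def2-TZVP//B3LYP-D3(BJ)/def2-SVP in the gas phase on the exo path, -52.2 kcal/mol, is lower than that on the endo path, -49.2 kcal/mol.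

Does the C1-C8 distance at the transition state go along with the barrier here?

In this pair the lower barrier in electronic energy above the separated molecules at ωB97M-V/def2-TZVP//B3LYP-D3(BJ)/def2-SVP in the gas phase goes with the shorter C1-C8 distance at the transition state.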